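`C[C@H:6]1[CH:8]=[C:4](C2CC2)[CH2:3][C:2]1=[O:1]`

Let us stand at the board and read the ring before anything else. It has five atoms: C6, C8, C4, C3 and C2. C2 is the carbonyl carbon, and it carries O1. On one side of C2 sits C6, a stereocentre that bears a methyl group and a hydrogen. On the other side sits C3, a plain methylene. Across the ring lie C8 and C4, joined by the ring double bond, and C4 bears a cyclopropyl group. C8 carries only a hydrogen. Both neighbours of the carbonyl carbon are saturated, and they differ by one methyl group.

The step we want to think through is `C[C@H:6]1[CH:8]=[C:4](C2CC2)[CH2:3][C:2]1=[O:1]>>C/[CH:6]=[CH:8]\[C:4](C1CC1)=[CH2:3].[C-:2]#[O+:1]`. On the right we find the diene `C=C(/C=C\C)C1CC1` and `[C-]#[O+]`. The step drawn here, read from left to right, is a cheletropic loss of carbon monoxide from a cyclic ketone to a diene.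

Let us count what has to move. C6-C2 breaks and C3-C2 breaks, and those are the only two bonds that break. No new connection appears between any two atoms. C6-C8 rises to a double bond, C4-C3 rises to a double bond, C2-O1 rises to a triple bond, and C8-C4 drops to a single bond. C2 leaves the ring with O1 as its only partner. The methyl group stays on C6, which becomes one end of the diene, and C3 becomes the methylene end. The cyclopropyl group stays on C4, an inner carbon of the diene.

What would a forecaster make of this drawing, with no numbers in hand? The forecaster reasoned that two sigma bonds would have to stretch before the new conjugation would be available. The forecaster expected the methyl group and the cyclopropyl group to trim the barrier somewhat. Both should stabilise the developing diene. To the forecaster the two bonds at C2 would not be equivalent. The forecaster reasoned that the bond from the more substituted carbon would be the weaker one, so C6-C2 should lengthen ahead of C3-C2. The forecaster pictured a transition state with both bonds only partly broken, and it expected that point in the middle of the path. The forecaster concluded that the whole event would run in one stage.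

We turn now from the drawing to the calculation. From here on, energies are given in electronic energy at B3LYP-D3(BJ)/def2-SVP in the gas phase, unless something else is named, and a barrier is counted from the minimum at the reactant end of the path. By bond order is meant the Wiberg bond order in the IAO basis. Along the path we keep a length and a bond order for each of the two bonds at C2, with one energy beside them. Let us make a stop on the climb and look at those two bonds. 23% into the stretch of the path in which the bonds change, the electronic energy at B3LYP-D3(BJ)/def2-SVP in the gas phase stands at 38.4 kcal/mol above the minimum at the reactant end of the path; C6-C2 is 1.78 Å long (bond order 0.78), C3-C2 is 1.86 Å long (0.75). C3-C2 is the longer bond, so the guess that C6-C2 would lengthen ahead of it does not hold at this stop.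

Next we ask about the saddle point itself. How high does it stand? The climb comes out as a 57.1 kcal/mol barrier in electronic energy above the minimum at the reactant end of the path at B3LYP-D3(BJ)/def2-SVP in the gas phase. Beside it stands a 60.4 kcal/mol barrier in electronic energy above the minimum at the reactant end of the path at ωB97M-V/def2-TZVP//B3LYP-D3(BJ)/def2-SVP in the gas phase. As for the height of the climb, the blind forecast of 47.0 kcal/mol for the barrier in electronic energy above the minimum at the reactant end of the path at B3LYP-D3(BJ)/def2-SVP in the gas phase came out 10.1 kcal/mol too low.

Where on the path does this saddle point sit? The transition state comes at 53% of the stretch of the path in which the bonds change. The blind forecast that the transition state would be central holds: judged by how far the bond changes have come, the transition state is central.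

Do the two breaking bonds move together, or one after the other? For each of them we mark the place on the path that stands at the midpoint of its own change. C6-C2 reaches half of its change at 48% of the stretch of the path in which the bonds change, and C3-C2 reaches half of its change at 46% of that stretch. Concerning the sequence of these two bonds, the blind forecast that C6-C2 would change before C3-C2 along the path has the numbers leaning against it: they put C3-C2 slightly ahead, though not by enough on every measure for a firm call.

Now we look at the shape of the whole path. The forecast that the path would run in one stage holds: along the path the bonds change in one stage.

With that marked on the board, we go back to the two bonds at C2 and read them at the saddle point. 53% into the stretch of the path in which the bonds change, the electronic energy at B3LYP-D3(BJ)/def2-SVP in the gas phase stands at 57.1 kcal/mol above the minimum at the reactant end of the path; C6-C2 is 2.10 Å long (bond order 0.40), C3-C2 is 2.17 Å long (0.38). From here, at 53% of that stretch the path is not yet at its end: the energy there lies 28.2 kcal/mol above the minimum at the product end of the path. The whole step carries a reaction energy of 28.9 kcal/mol in electronic energy between the minima at the two ends of the path at B3LYP-D3(BJ)/def2-SVP in the gas phase.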